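Look at what sits on the reacting atoms in `CCOC(=O)[C@:6]1(CC)[CH2:2][C:8](=O)[O:4]1>>CCOC(=O)[C:6](CC)=[CH2:2].O=[C:8]=[O:4]`. The reactant holds a four-membered ring of three carbons and one oxygen. C6 is the ring carbon that carries two groups, an ethyl group and an ester group, and it is bonded to O4 and to C2. C2 is a methylene carbon with no other substituent. C8 is the ring's carbonyl carbon, bonded to C2 and to O4. O4 links C8 back to C6.

As drawn, from left to right, this step is a loss of carbon dioxide from a beta-lactone ([2+2] cycloreversion to an alkene).

Which bonds have to change can be read from the two sides of the arrow. Two bonds break, C2-C8 and C6-O4. C2-C6 rises to a double bond in the alkene on the right. O4-C8 rises to a double bond in carbon dioxide. The ethyl group and the ester group stay on C6 on both sides.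

What order should the two breaking bonds take? The forecaster reasoned that stretching C6-O4 would build positive charge on C6. It expected the ethyl group to stabilise that charge a little and the ester group to destabilise it. The forecaster pictured C8 and its carbonyl oxygen as already set up to become carbon dioxide. It thought that the lone pair of O4 would push toward C8 and so loosen the carbon-oxygen bond. C6-O4 was expected to run ahead of C2-C8, which would break later on the same path.

How many stages should the path have? The forecaster assumed that one transition state would carry the whole change. It reasoned that a zwitterion-like structure would be no minimum, so that no intermediate should form.

How high should the climb be, and where should its top lie? The forecaster reasoned that a carbon-oxygen bond would have to break substantially before the new pi bonds formed. It thought that the ester group on C6 would raise a cation-like transition state somewhat. It judged that the transition state would be central, since bond breaking would be advanced and the double bond to C2 would be only partly formed.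

With these expectations laid out, the path can be followed from the reactant end. For all that comes, energies are given in electronic energy at B3LYP-D3(BJ)/def2-SVP in the gas phase, unless something else is named, and a barrier is counted from the minimum at the reactant end of the path. Along the way, bond orders are Wiberg bond orders in the IAO basis and charges are IAO charges.

What do the atoms look like near the start of the stretch? The two ring bonds are the ones to read there. At 2% of the stretch of the path in which the bonds change the electronic energy at B3LYP-D3(BJ)/def2-SVP in the gas phase is 6.9 kcal/mol above the minimum at the reactant end of the path, with C2-C8 at 1.51 Å (bond order 0.94), C6-O4 at 1.65 Å (0.79).

Do C2-C8 and C6-O4 change together, or one after the other? A look at both bonds further up the climb comes next. At 51% of that stretch the energy is 33.2 kcal/mol, with C2-C8 at 1.70 Å (bond order 0.68), C6-O4 at 2.16 Å (0.25). The progress of each bond can also be given as a single place on the path. C6-O4 is half changed at 39% of the stretch of the path in which the bonds change, and C2-C8 is half changed at 62% of that stretch. The sequence: the blind forecast that C6-O4 would change before C2-C8 along the path holds: along the path C2-C8 lags behind C6-O4.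

Where does the saddle point stand on this stretch? The transition state lies at 56% of the stretch of the path in which the bonds change. The two breaking bonds can be compared at that very point. At the transition state, C2-C8 is less advanced than C6-O4. On the place of the saddle point, the blind forecast that the transition state would be central holds: judged by how far the bond changes have come, the transition state is central. For the path as a whole, the forecast that the path would run in one stage holds: along the path the bonds change in one stage.

How high is that saddle point above the reactant end? The calculation gives a barrier in electronic energy above the minimum at the reactant end of the path at B3LYP-D3(BJ)/def2-SVP in the gas phase that comes to 33.8 kcal/mol. Beside it stands a barrier in electronic energy above the minimum at the reactant end of the path at ωB97M-V/def2-TZVP//B3LYP-D3(BJ)/def2-SVP in the gas phase that comes to 40.3 kcal/mol. The blind forecast of 37.0 kcal/mol for the barrier in electronic energy above the minimum at the reactant end of the path at B3LYP-D3(BJ)/def2-SVP in the gas phase lies 3.2 kcal/mol over the calculated value.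

What is left of the two ring bonds on the far side of the saddle point? The same lengths and bond orders are the things to read there. At 76% of the stretch of the path in which the bonds change the electronic energy at B3LYP-D3(BJ)/def2-SVP in the gas phase is 24.3 kcal/mol above the minimum at the reactant end of the path, with C2-C8 at 1.96 Å (bond order 0.27), C6-O4 at 2.30 Å (0.03). The point at 76% of that stretch is not the path's end: its energy stands 41.3 kcal/mol above the minimum at the product end of the path. The step has a -17.0 kcal/mol reaction energy in electronic energy between the minima at the two ends of the path at B3LYP-D3(BJ)/def2-SVP in the gas phase.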